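The reactant `N[CH2:9][NH:1][CH:3]=O` is a formamide whose nitrogen N1 carries one hydrogen, the formyl carbon C3 and a methylene carbon C9, and that methylene carbon bears an amino group as well as two hydrogens, one of them named H9. C3 bears the carbonyl oxygen and one hydrogen of its own, and C3 and C9 are joined through N1 alone. The amino group on C9 and the carbonyl oxygen on C3 stand beside the reacting atoms. The whole step is drawn as `N[CH2:9][NH:1][CH:3]=O>>[H]/[N:1]=[CH:9]\N.O=[CH2:3]`. A class means here the same pattern of bonds that form, break or change their order, between the same elements; its members are steps of two public data sets, computed anew.

One molecule is drawn on the left and two on the right, and the step is a fragmentation with a hydrogen shift between the two carbons. The hydrogen H9 leaves C9, where the C9-H9 bond breaks, and it is taken up by the formyl carbon, where the C3-H9 bond forms. In the same step the N1-C3 bond breaks, which parts the formyl carbon from the nitrogen. The C9-N1 bond rises to a double bond. At the saddle point the reacting atoms form a ring of four atoms, in the sequence C9, H9, C3, N1. The formyl unit departs as formaldehyde, `[CH2:3]=O`, with H9 as a new second hydrogen on C3. The remainder is formamidine, `[H]/[N:1]=[CH:9]\N`, whose new feature is the double bond between N1 and C9, with one hydrogen left on each of these two atoms and the amino group still on C9.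

Electronic energies in the gas phase, barriers from the minimum at the reactant end of the path; both levels on geometries from B3LYP-D3(BJ)/def2-SVP. At M06-2X/def2-TZVP this step's barrier is 70.0 kcal/mol, at ωB97M-V/def2-TZVP 69.3 kcal/mol: a move by -0.7 kcal/mol. Eight of ten of the 86 steps of its class computed alike show a move between -2.0 kcal/mol and -0.3 kcal/mol, with a median of -1.1 kcal/mol: this step lies inside that span. What to allow for on a next step of this class computed alike: 0.9 kcal/mol around the barrier at M06-2X/def2-TZVP with the class's median added, as in eight of ten or more of these steps. On this step itself 70.0 kcal/mol with the median added gives 68.9 kcal/mol, 0.4 kcal/mol from the 69.3 kcal/mol at ωB97M-V/def2-TZVP: within that allowance; without the median added the miss is 0.7 kcal/mol; this step is one of the 86 steps counted.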